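The reactant `CC(=O)OC[CH2:7][c:1]1[n:8][o:9][c:3](=O)[o:4]1` is a five-membered ring with a two-carbon chain that ends in an ester group. The ring runs from C1 through N8, O9, C3 and O4 back to C1. C3 bears a carbonyl oxygen outside the ring, and C1 bears the chain through C7, a methylene group, so that C7 stands next to N8 across C1. The reaction as drawn is `CC(=O)OC[CH2:7][c:1]1[n:8][o:9][c:3](=O)[o:4]1>>CC(=O)OC[CH2:7][N:8]=[C:1]=[O:4].O=[C:3]=[O:9]`.

The step drawn here, read from left to right, is a loss of carbon dioxide from a dioxazolone to an isocyanate (the Lossen type).

Comparing the two sides, C7-N8 forms, and C7-C1, N8-O9 and C3-O4 break. C7 thus passes from C1 to N8, and C3 leaves with O9 as carbon dioxide.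

The forecaster reasoned that the ring would open through N8-O9 and C3-O4 to release carbon dioxide, and that C7 would swing over to N8 only once the ring was substantially opened. It expected C3-O4 to change before C7-N8. The forecaster judged the ester group too remote to influence the shift of C7. It reasoned that the barrier would reflect the cost of breaking N8-O9 against the gain from forming carbon dioxide. The transition state should lie near the middle of the path, with the shift of C7 still incipient. Two bursts of bond change were expected under a single transition state, extrusion and then migration, so the path should run in two stages.

Following the path requires two conventions. Barriers are counted from the minimum at the reactant end of the path; unless something else is named they are given in electronic energy, in the gas phase, at B3LYP-D3(BJ)/def2-SVP. By bond order is meant the Wiberg bond order in the IAO basis, by charge the IAO charge.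

Attention goes to O4 and O9 of the ring: at 24% of the stretch of the path in which the bonds change the electronic energy at B3LYP-D3(BJ)/def2-SVP in the gas phase is 32.7 kcal/mol above the minimum at the reactant end of the path, with C7-N8 at 2.32 Å (bond order 0.04), C7-C1 at 1.53 Å (0.93), N8-O9 at 1.70 Å (0.66), C3-O4 at 1.97 Å (0.37).

Where does the transition state lie? The transition state comes at 40% of the stretch of the path in which the bonds change. The blind forecast that the transition state would be central holds: the four forming and breaking bonds have made 46% of their change in bond order at the transition state, on average: by that measure (under 40% early, over 60% late) it is central; where it lies on the way, in per cent of the stretch, is another measure.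

How high does it stand? The calculation gives a barrier of 42.7 kcal/mol in electronic energy above the minimum at the reactant end of the path at ωB97M-V/def2-TZVP//B3LYP-D3(BJ)/def2-SVP in the gas phase. Beside it stands a barrier of 38.9 kcal/mol in electronic energy above the minimum at the reactant end of the path at B3LYP-D3(BJ)/def2-SVP in the gas phase. The blind forecast of 33.0 kcal/mol for the barrier in electronic energy above the minimum at the reactant end of the path at B3LYP-D3(BJ)/def2-SVP in the gas phase lies 5.9 kcal/mol under the calculated value.

Do the bonds change together or one after the other? The blind forecast that C3-O4 would change before C7-N8 along the path holds: along the path C3-O4 changes before C7-N8. For the two bonds of that comparison, C3-O4 is half changed at 18% of the stretch of the path in which the bonds change, and C7-N8 is half changed at 66% of that stretch. Turning to the ring nitrogen, along the path C7-N8 lags behind N8-O9. On the form of the path as a whole, the blind forecast that the path would run in two stages does not hold: the path runs in one stage.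

The carbon C7 and its two neighbours C1 and N8 are the atoms to watch next: at 98% of the stretch of the path in which the bonds change the electronic energy at B3LYP-D3(BJ)/def2-SVP in the gas phase is 13.6 kcal/mol below the minimum at the reactant end of the path, with C7-N8 at 1.54 Å (bond order 0.86), C7-C1 at 2.04 Å (0.09), N8-O9 at 2.76 Å (0.00), C3-O4 at 2.56 Å (0.01).

At 98% of that stretch the path is not yet at its end: the energy there lies 33.8 kcal/mol above the minimum at the product end of the path. The step has a reaction energy in electronic energy between the minima at the two ends of the path at B3LYP-D3(BJ)/def2-SVP in the gas phase that comes to -47.4 kcal/mol.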